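Two bonds have to be made and two broken in `[BH3-:3][NH3+:6].C[C:2](CC1OCCO1)=[O:1]>>[BH2:3][NH2:6].C[C@@H:2](CC1OCCO1)[OH:1]`: H6-O1 and H3-C2 form, and H6-N6 and B3-H3 break. As drawn, from left to right, this step is a transfer of two hydrogens from an amine borane to a carbonyl group.

Read off the drawing, H3 leaves boron for C2, and H6 leaves nitrogen for O1. The carbon-oxygen double bond C2-O1 drops to a single bond. C2 carries a methyl group and a methylene group, and that methylene group leads to a five-membered ring with two oxygens, which stands unchanged on both sides. Boron carries a formal negative charge and nitrogen a formal positive one in `[BH3-][NH3+]`; in `BN` both charges are gone.

The saddle point and the minima on both sides were optimised at B3LYP-D3(BJ)/def2-SVP, and every other level here is a single point on those geometries. Three questions are open. How high is the barrier at the level of the geometry? What do the other levels give for the same saddle point? How far does each of them stand from that first value?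

Take the level of the geometry to begin with. What follows is electronic energy at B3LYP-D3(BJ)/def2-SVP in the gas phase wherever nothing else is named, with each barrier counted from the separated molecules. For the two molecules coming in from apart, the calculation finds a barrier of 0.8 kcal/mol in electronic energy above the separated molecules at B3LYP-D3(BJ)/def2-SVP in the gas phase. The two partners also meet in a complex, a second place to count from, and from there the step has a barrier of 15.0 kcal/mol in electronic energy above the complex of the two partners at B3LYP-D3(BJ)/def2-SVP in the gas phase. Counted from the complex of the two partners the barrier in electronic energy at B3LYP-D3(BJ)/def2-SVP in the gas phase is 14.2 kcal/mol higher than counted from the separated molecules. One caution: in a basis of this size each partner borrows the other's basis functions once the two are close, which lowers the complex and the transition state by a few kcal/mol against the separated molecules (basis-set superposition).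

What do the other levels give? The first single point is at B3LYP-D3(BJ)/6-31G(d). The saddle point there has a barrier of 3.8 kcal/mol in electronic energy above the separated molecules at B3LYP-D3(BJ)/6-31G(d)//B3LYP-D3(BJ)/def2-SVP in the gas phase. The second single point is at M06-2X/6-311+G(d,p). On the same geometries, the calculation gives a barrier of 4.0 kcal/mol in electronic energy above the separated molecules at M06-2X/6-311+G(d,p)//B3LYP-D3(BJ)/def2-SVP in the gas phase.

What does the whole step come to from left to right, at each of the three levels? Taken in the same order, the step shows a reaction energy of -21.0 kcal/mol in electronic energy between the separate, relaxed molecules of the two sides at B3LYP-D3(BJ)/def2-SVP in the gas phase. Next stands a reaction energy of -18.2 kcal/mol in electronic energy between the separate, relaxed molecules of the two sides at B3LYP-D3(BJ)/6-31G(d)//B3LYP-D3(BJ)/def2-SVP in the gas phase. Then comes a reaction energy of -24.8 kcal/mol in electronic energy between the separate, relaxed molecules of the two sides at M06-2X/6-311+G(d,p)//B3LYP-D3(BJ)/def2-SVP in the gas phase.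

How far does each barrier from a single point stand from the barrier at the level of the geometry? Take the same order once more. Set against B3LYP-D3(BJ)/def2-SVP, B3LYP-D3(BJ)/6-31G(d)//B3LYP-D3(BJ)/def2-SVP raises the barrier, counted from the separated molecules, by 3.0 kcal/mol, both in electronic energy in the gas phase. For the remaining single point, set against B3LYP-D3(BJ)/def2-SVP, M06-2X/6-311+G(d,p)//B3LYP-D3(BJ)/def2-SVP raises the barrier, counted from the separated molecules, by 3.2 kcal/mol, both in electronic energy in the gas phase.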